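What sits on the reacting atoms as drawn? The step is `O=[C:3]1NC[C@@H:1]2[N:5]1[CH2:9]2>>O=[C:3]1NC[C@H:1]1[N:5]=[CH2:9]`. C3 is a carbonyl carbon with a ring nitrogen bearing hydrogen beside it; C1 bears one hydrogen and a ring methylene group; C9 is a methylene carbon; N5 bears no hydrogen. The steps of one class all share one pattern of changing bonds between the same elements; in this step a carbon-carbon bond forms, a carbon-carbon bond breaks, a carbon-nitrogen bond breaks and a carbon-nitrogen single bond becomes a double bond; the members are steps that start from one molecule, taken from two public data sets and computed anew. Membership goes by the changing bonds and by which of them share an atom, not by what else the molecule bears; the largest member has 10 non-hydrogen atoms.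

What is the reactant? It is a fused bicycle whose two rings share C1 and N5. The five-membered ring runs through C3, the ring nitrogen bearing hydrogen, the ring methylene group, C1 and N5, and C3 stands between two nitrogens. The three-membered ring holds C1, N5 and C9.

Which bonds of the reactant give way? C1-C9 breaks and opens the three-membered ring. C3-N5 breaks and opens the five-membered ring. C9-N5 rises to a double bond.

What is new in the product? C3-C1 forms and closes a four-membered ring, with the ring nitrogen and the ring methylene group as its other two members. C3 now bears C1 in place of N5. C1 bears N5 outside the ring, and N5 is an imine nitrogen with C9 as its methylene end.

On geometries from B3LYP-D3(BJ)/def2-SVP throughout: electronic energies in the gas phase, with barriers from the minimum at the reactant end of the path. This step's barrier is 93.9 kcal/mol at B3LYP/def2-SVP and 94.0 kcal/mol at B3LYP-D3(BJ)/def2-SVP: it moves by +0.1 kcal/mol. Of its class 162 steps are computed alike: for them that move has a median of -0.6 kcal/mol, and eight of ten lie between -1.7 kcal/mol and +0.2 kcal/mol: this step lies inside that span. The class moves by -0.6 kcal/mol in the median, by less than its allowance; on a single step the median may help or not; for a next step computed alike expect the barrier at B3LYP-D3(BJ)/def2-SVP within 1.1 kcal/mol of its barrier at B3LYP/def2-SVP plus the class's median: of the steps counted, eight of ten or more bear that out. This step's own two misses: 0.1 kcal/mol with nothing added, 0.7 kcal/mol with the median added (93.3 kcal/mol against 94.0 kcal/mol); the second is within the allowance; for this one step adding the median widens the miss. This step is itself among the 162 steps counted.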